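What happens in `CCC(C)=[C:3]=[O:2].O=[C:8]=[CH:6]Br>>CC/C(C)=[C:3]1/[O:2][C:8](=O)[C@@H:6]1Br`, and how high is the barrier?

Start with the bonds. Two new bonds have to be made, C6-C3 and C8-O2. Nothing breaks outright: C6-C8 drops to a single bond, and C3-O2 drops to a single bond. Those four labels are the whole change, so take each molecule on its own.

The molecule `CCC(C)=[C:3]=[O:2]` is a ketene: C3 stands between O2 and a carbon that carries an ethyl and a methyl group, with a double bond on each side. The molecule `O=[C:8]=[CH:6]Br` is a ketene as well: C8 stands between C6 and an unlabelled oxygen, again with a double bond on each side, and C6 carries a hydrogen and a bromine.

Now pair the atoms. C6 joins C3, and O2 joins C8. Each molecule gives one of its double bonds to the new ring: the carbon-oxygen double bond from one, the carbon-carbon double bond from the other. Going round from C3 through O2, C8 and C6 and back to C3 gives a four-membered ring in `CC/C(C)=C1/OC(=O)[C@@H]1Br`.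

Check the bonds at each atom. C3 ends with a double bond to the carbon bearing ethyl and methyl, now outside the ring, plus single bonds to O2 and C6. C8 ends with its double bond to the unlabelled oxygen, plus single bonds to O2 and C6. C6 holds its hydrogen, its bromine, C8 and C3. O2 stands between C3 and C8 with two single bonds, so the ring is a lactone. Every atom has its normal count of bonds, and the drawing shows no formal charge. The product is drawn with one configuration at C6 and one geometry at the double bond outside the ring.

Each number in a solvent rests on single points at the gas-phase geometries, in electronic energy at B3LYP-D3(BJ)/def2-SVP, and is set against the gas phase; the barrier is counted from the complex of the two partners; up to 0.5 kcal/mol counts as about the same. For this step the calculation finds a barrier of 22.9 kcal/mol in the gas phase. Acetonitrile lowers the barrier by 0.7 kcal/mol in the conductor-like model and lowers it by 1.1 kcal/mol in SMD. Toluene lowers the barrier by 0.4 kcal/mol in the conductor-like model and lowers it by 0.7 kcal/mol in SMD: the first counts as about the same as in the gas phase. Acetonitrile and toluene leave the barrier about where the other does, 0.3 kcal/mol apart, both in the conductor-like model. The charges are IAO charges. As drawn, the labelled atoms are C3 and O2 in `CCC(C)=[C:3]=[O:2]` and C6 and C8 in `O=[C:8]=[CH:6]Br`; C6-C3 forms, C8-O2 forms, C6-C8 drops to a single bond and C3-O2 drops to a single bond. Signs aside, the labelled atoms bear about as much charge at the transition state as at the reactant end of the path. Of every 100 steps computed alike whose labelled atoms bear about as much charge, signs aside, at the transition state, acetonitrile in the conductor-like model lowers the barrier in 51, leaves it about the same in 33 and raises it in 16: this step is one of the 51 with the lower barrier; in SMD acetonitrile lowers this step's barrier.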